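The step reads `[Pd+:3](<-[OH:4][B-:5]([c:6]1cccs1)(O)O)(<-[P:1](C1CCCCC1)(C1CCCCC1)C1CCCCC1)[c:2]1c(-c2cc3cc(CCC(=O)O)ccc3[nH]2)ccnc1>>[Pd:3]([c:6]1cccs1)([c:2]1c(ccnc1)-c1cc2cc(CCC(=O)O)ccc2[nH]1)(<-[OH:4][B:5](O)O)<-[P:1](C1CCCCC1)(C1CCCCC1)C1CCCCC1`. Start at the acid end of the drawing: a propanoic acid chain sits on the benzene ring of an indole, the carbon beside the indole nitrogen holds a pyridine ring, and the next carbon of that pyridine, C2, is bonded to Pd3. Pd3 carries tricyclohexylphosphine through P1. Pd3 also bears O4, a hydroxyl oxygen that sits on B5, and B5 holds further hydroxyl groups and the thienyl carbon C6. The change drawn is a transmetalation from a bound boronate. Pd3-C6 forms and C6-B5 breaks. In the end form O4 stays on Pd3, C6 sits on Pd3 beside C2, and B5 holds only oxygens. The origin of the energies and coordinates is a neural network potential named OrbMol v2.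

The forecaster read Pd3 as a cationic, three-coordinate centre held firmly by C2 and P1, with O4 sitting opposite the strong donor C2 on a long, weak link. It took the electron-rich C6 to be partly filling the vacant site opposite P1, which left the ring of Pd3, O4, B5 and C6 already assembled and much of the approach cost already paid. The saddle point then only had to shift electron density from the C6-B5 bond to palladium, and with thiophene a good migrating group and the tetrahedral boronate strongly activated, the forecaster expected a modest barrier, with the phosphine adding little and the aryl group crowding the site only slightly. It placed C6 already near its final distance from Pd3 in the transition state, with C6-B5 stretched but not yet gone. It also judged the step clearly exothermic, as the charge separation between cationic palladium and anionic boron vanished in the gas phase, a true sigma bond between metal and carbon formed, and neutral boric acid was released, still weakly attached through O4. Placing C6 opposite the phosphine seemed tolerable.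

Only this step of the coupling was computed, starting from the bound boronate. C6 already touches Pd3 at the start, though the drawing shows no bond between the two. The potential was built to copy ωB97M-V/def2-TZVPD. How far has the forming bond travelled? In the starting form Pd3-C6 is 2.43 Å, at the top of the barrier 2.13 Å, in the final form 2.05 Å. On the forming bond at the transition state the forecaster gave 2.20 Å, which is 0.07 Å too long. And the breaking bond? In the starting form C6-B5 is 1.66 Å, at the top of the barrier 1.99 Å. On the breaking bond at the saddle point the forecaster gave 1.90 Å, which is 0.09 Å too short. The angle C6-Pd3-O4 moves from 64° through 74° at the top of the barrier to 89°. At the top of the barrier the four atoms on Pd3 pair off, C6 across from P1 and O4 across from C2. The angle P1-Pd3-C6 is 176° at the top of the barrier and 174° in the final form. Pd3-P1 is 2.27 Å in the starting form, 2.33 Å at the top of the barrier and 2.38 Å in the final form. B5-O4 moves from 1.53 Å in the starting form to 1.48 Å at the top of the barrier and to 1.39 Å in the final form.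

What does the step cost? Barriers start from the starting form, as gas-phase electronic energy, unless noted. The step costs a barrier of 6.8 kcal/mol in electronic energy. The barrier rests on a single starting conformer. On the barrier in electronic energy the forecaster named 10.0 kcal/mol, which is 3.2 kcal/mol too high. The calculation also gives 6.5 kcal/mol as the free energy of activation at 298 K (low modes after Grimme). Against these stands 18.7 kcal/mol in electronic energy for the reverse step. The end lies 11.9 kcal/mol below the start in electronic energy, and in free energy at 298 K the end lies at -12.0 kcal/mol against the start. For end minus start in electronic energy the guess was -20.0 kcal/mol, 8.1 kcal/mol too low.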